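Which bonds have to be made and broken between the labelled atoms in `CC(=O)[N-:2]/[N+:8](C)=[N:4]/C(F)(F)F.Br[C:7]#[CH:6]>>CC(=O)[N:2]1[N:8](C)[N:4](C(F)(F)F)[C:7](Br)=[CH:6]1`?

The step drawn here, read from left to right, is a 1,3-dipolar cycloaddition of an azimine to an alkyne. Two bonds have to be made: N4-C7 and N2-C6. No bond is drawn as breaking. In the azimine, N2 carries the negative formal charge and an acetyl group, and it is joined to N8. N8 carries the positive formal charge and a methyl group, and it is double-bonded to N4, which bears a trifluoromethyl group. In the step, N4-N8 drops to a single bond. The other molecule is bromoethyne: C7 holds the bromine, C6 holds the hydrogen, and the two atoms share a triple bond, which the product draws as the double bond C7-C6. N4 bonds to C7, the bromine-bearing end of the alkyne, and N2 bonds to C6, the hydrogen-bearing end. The product is a neutral five-membered ring of N2, N8, N4, C7 and C6, with no formal charge on N2 or N8.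

As its zero a barrier has the separated molecules; nothing was optimised in a solvent model: the gas-phase geometries are kept, and the energy in such a model is computed on them as they are; barriers are told in electronic energy, at B3LYP-D3(BJ)/def2-SVP. For this step a barrier of 7.8 kcal/mol in the gas phase stands beside one of 8.9 kcal/mol in a conductor-like polarizable continuum model of toluene, and the shift is +1.1 kcal/mol. Among the steps counted for the class, 406 in all, this change of medium moves the barrier by +2.0 kcal/mol in the median; +0.8 kcal/mol to +3.3 kcal/mol covers eight of ten steps; this step is one of the counted; it lies within that span. As for a further step of this class, the barrier in the conductor-like model of toluene is estimated as the one in the gas phase plus 2.0 kcal/mol, plus or minus 1.3 kcal/mol, the farthest that the span runs from its median; the margin is as wide as the shift scatters in the class and says nothing of a model's accuracy; the margin of this class is larger than half of its median shift (1.3 kcal/mol against 2.0 kcal/mol): in eight of ten counted steps the barrier shifts the same way, by +0.8 kcal/mol at one end and +3.3 kcal/mol at the other. With this step's own numbers the rule reads 7.8 kcal/mol plus 2.0 kcal/mol, or 9.8 kcal/mol; the calculation in the conductor-like model of toluene gives 8.9 kcal/mol, a distance of 0.9 kcal/mol, inside the margin; without the 2.0 kcal/mol of the rule the gap is 1.1 kcal/mol.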